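`C[Si:1][N:5]1CCOCC1.CC[SiH3:8]`

Si1-Si8 and Si1-H8 are the bonds to make and Si8-H8 is the bond to break in `C[Si:1][N:5]1CCOCC1.CC[SiH3:8]>>CC[SiH2:8][Si@@H:1](C)[N:5]1CCOCC1`. The step drawn here, read from left to right, is an insertion of a silylene into the Si-H bond of a hydrosilane. The silylene in this step bears a group bonded through nitrogen on its silicon. Partner A is `C[Si:1][N:5]1CCOCC1`, which bears Si1 and N5, and partner B is `CC[SiH3:8]`, which bears H8 and Si8.

What surrounds the reacting atoms? As drawn, Si1 has two bonds, one to a methyl group and one to N5, and in the product it has four. The ring of partner A has six members, one of them oxygen. Si8 carries an ethyl group and two hydrogens besides H8. H8 has to pass from Si8 to Si1, and the two silicon atoms have to join in the same step.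

How long are the three bonds at the saddle point? This structure has a single imaginary frequency of 406i cm-1, and the optimised geometry has 2.43 Å for Si1-Si8 and 1.78 Å for Si1-H8 and 1.70 Å for Si8-H8 at the transition state. For scale, the path has Si8-H8 at 1.49 Å at the reactant end of the path, Si1-Si8 at 2.35 Å at the product end of the path and Si1-H8 at 1.50 Å.

Lengths of different bonds need a common measure, and bond orders offer one. The bond orders are of Wiberg's kind, in the IAO basis and the charges are IAO charges. How far has each bond come at the saddle point? Si1-Si8 has covered 66% of the way to its product bond order at the transition state; Si1-H8 has covered 53% of the way to its product bond order; Si8-H8 has covered 56% of the way to its product bond order.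

Where between reactant and product does this structure lie? The saddle point is central, and on average the three forming and breaking bonds stand at 59% of their change in bond order at the transition state. Does the path pass through a single stage, or through several? Along the path the bonds change in one stage.

The questions now turn to energy. The setting, unless another is named: electronic energy, B3LYP-D3(BJ)/def2-SVP, the gas phase, with a barrier measured from the separated molecules.

Does one direction of electron flow stand out in the frontier orbitals of the two partners? The gap from the HOMO of partner A to the LUMO of partner B, 6.8 eV, and the gap from the HOMO of partner B to the LUMO of partner A, 7.0 eV, are about the same.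

What does it cost to bend each partner into its shape at the saddle point? The electronic distortion energy of partner B at B3LYP-D3(BJ)/def2-SVP in the gas phase, 21.7 kcal/mol, is larger than that of partner A, 5.8 kcal/mol. And what do the two bent partners recover from each other? The calculation finds an electronic interaction energy of -15.6 kcal/mol between the two distorted partners at the transition state at B3LYP-D3(BJ)/def2-SVP in the gas phase.

How high is the climb from the separated partners? In the calculation the step has an 11.8 kcal/mol barrier in electronic energy above the separated molecules at B3LYP-D3(BJ)/def2-SVP in the gas phase.

Where does the step end, once the new silicon-silicon bond stands in the product? The computed answer is a reaction energy that comes to -34.2 kcal/mol in electronic energy between the separate, relaxed molecules of the two sides at B3LYP-D3(BJ)/def2-SVP in the gas phase.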